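`COC(=O)[C:1](C#N)=[N+:9]=[N-:7].COC[C:2]#[CH:6]`

Let us put the pieces on the board and start with what has to change. Two bonds must form, one from C1 and one from N7, and each must end on a carbon of the triple bond C2-C6. C1-N9 drops to a single bond. The triple bond C2-C6 drops to a double bond. Now the partners. In `COC(=O)[C:1](C#N)=[N+:9]=[N-:7]` the carbon C1 carries the cyano group and the ester group, and it is joined through N9 to the terminal N7. In `COC[C:2]#[CH:6]` the carbon C2 carries the methoxymethyl group, and C6 carries a hydrogen.

There is our fork: C1 and N7 can meet the alkyne carbons in two ways. On the substituted carbon at nitrogen path, C1-C6 forms and N7-C2 forms: `COC(=O)[C:1](C#N)=[N+:9]=[N-:7].COC[C:2]#[CH:6]>>COC[C:2]1=[CH:6][C@:1](C#N)(C(=O)OC)[N:9]=[N:7]1`. On the substituted carbon at carbon path, C1-C2 forms and N7-C6 forms: `COC(=O)[C:1](C#N)=[N+:9]=[N-:7].COC[C:2]#[CH:6]>>COC[C:2]1=[CH:6][N:7]=[N:9][C@:1]1(C#N)C(=O)OC`. Each way closes a ring of five atoms. In both rings C1 keeps the cyano group and the ester group. What separates the two rings is the neighbour of the methoxymethyl carbon C2: it is N7 in one ring and C1 in the other.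

So we have several open questions on the board. How long are the new bonds at each saddle point? How high is each barrier? Can we name one path over the other? And where do the two transition states differ?

One convention for what comes next: bond orders are Wiberg bond orders in the IAO basis and charges are IAO charges, at B3LYP-D3(BJ)/def2-SVP. Take the substituted carbon at nitrogen path. The reacting atoms form a ring of five atoms, the ester carbonyl group is s-trans to the C1-N9 bond, and the optimised structure has 2.22 Å for C1-C6 and 2.18 Å for N7-C2 at the transition state of the substituted carbon at nitrogen path. Now we move across to the substituted carbon at carbon path. Its reacting atoms form a ring of five atoms as well, its ester carbonyl group is also s-trans, and its saddle point has 2.31 Å for C1-C2 and 2.09 Å for N7-C6 at the transition state of the substituted carbon at carbon path. Where do these structures stand along their paths? The transition state is early in both paths.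

Now the energies, with one statement that covers them: barriers are counted from the separated molecules; unless something else is named they are given in electronic energy, in the gas phase, at ωB97M-V/def2-TZVP//B3LYP-D3(BJ)/def2-SVP. Each path has its barrier, and in the calculation the barrier in electronic energy above the separated molecules at ωB97M-V/def2-TZVP//B3LYP-D3(BJ)/def2-SVP in the gas phase on the substituted carbon at nitrogen path, 20.1 kcal/mol, and that on the substituted carbon at carbon path, 20.6 kcal/mol, are about the same. How wide is the gap between them? The barrier in electronic energy above the separated molecules at ωB97M-V/def2-TZVP//B3LYP-D3(BJ)/def2-SVP in the gas phase of the substituted carbon at carbon path and that of the substituted carbon at nitrogen path lie 0.5 kcal/mol apart, which counts as about the same. Can we name one path over the other at this point? In the calculation, the substituted carbon at nitrogen path and the substituted carbon at carbon path lie too close to name a winner.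

Let us turn to the two transition states themselves and walk around the reacting atoms. What charge does C1 hold on each path? The charge on C1 at the transition state of the substituted carbon at nitrogen path, -0.06 e, and that at the transition state of the substituted carbon at carbon path, -0.07 e, are about the same. Next comes the hydrogen-bearing carbon C6, which meets C1 on one path and N7 on the other. The computed structures have -0.22 e on C6 at the transition state of the substituted carbon at nitrogen path, and beside it -0.22 e on C6 at the transition state of the substituted carbon at carbon path. The carbon C2, with the methoxymethyl group on it, shows -0.05 e on C2 at the transition state of the substituted carbon at nitrogen path, and beside it -0.04 e on C2 at the transition state of the substituted carbon at carbon path. The terminal nitrogen N7 carries -0.03 e on N7 at the transition state of the substituted carbon at nitrogen path, and beside it -0.01 e on N7 at the transition state of the substituted carbon at carbon path.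

What of the two products, `COCC1=C[C@](C#N)(C(=O)OC)N=N1` and `COCC1=CN=N[C@]1(C#N)C(=O)OC`? The reaction energy in electronic energy between the separate, relaxed molecules of the two sides at ωB97M-V/def2-TZVP//B3LYP-D3(BJ)/def2-SVP in the gas phase on the substituted carbon at nitrogen path, -43.5 kcal/mol, and that on the substituted carbon at carbon path, -44.0 kcal/mol, are about the same. And the barriers once more, from the level used for the geometries? The barrier in electronic energy above the separated molecules at B3LYP-D3(BJ)/def2-SVP in the gas phase on the substituted carbon at nitrogen path, 15.0 kcal/mol, and that on the substituted carbon at carbon path, 14.5 kcal/mol, are about the same.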